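How does `CCNC=O` give up methane in one step, and what does that cost? Notes to self, working from the drawing: `O=C[NH:4][CH2:5][CH3:8]>>O=C[NH+:4]=[CH-:5].[CH4:8]`.

Reading the structures. C5 carries H5, the methyl carbon C8 and the amide nitrogen N4. In the products C8 holds the former H5, so C8-H5 forms. C5-H5 breaks and C8-C5 breaks. Both leaving groups come off the same carbon, so what remains is `[CH-:5]=[NH+:4]C=O`, drawn with a formal minus on C5 and a formal plus on N4. The reacting atoms C5, H5 and C8 form a ring of three atoms at the transition state. Questions to carry forward: where does H5 sit between its two carbons, how stretched is C8-C5, and what does N4 do for C5?

The data set of Grambow, Pattanaik and Green reports no path followed down from this saddle point; it checked that the motion of the imaginary mode fits the bonds that change. The saddle point and the energies at ωB97X-D3/def2-TZVP are the set's: electronic energies in the gas phase, each side as the set optimised it, the molecules of a side together as one complex. Ours, at B3LYP-D3(BJ)/def2-SVP on the set's geometries, are the bond orders (Wiberg, IAO basis), the IAO charges and any energy named at that level.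

Geometry next. The reactant has a C5-H5 distance of 1.09 Å in the reactant and a C8-C5 distance of 1.52 Å. The saddle point shows 1.30 Å for C8-H5 and 1.25 Å for C5-H5 and 2.19 Å for C8-C5 at the transition state. So where is H5 between the two carbons? C5-H5 at the transition state, 1.25 Å, is shorter than C8-H5, 1.30 Å.

How far has each bond come? In bond-order terms, C8-H5 stands at 41% of its change in bond order at the transition state, C5-H5 stands at 42% of its change in bond order, and C8-C5 stands at 48% of its change in bond order. The three changes give a synchronicity of 0.95 at the transition state. On where this puts the structure between the two sides: the saddle point is central.

What about N4? The calculation finds C5-N4 with a bond order of 1.22 at the transition state. Does C5 pick up electron density? Its numbers are a charge of -0.13 e on C5 in the reactant and a charge of -0.26 e on C5 at the transition state.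

What does the frequency analysis say about this stationary point? The optimised structure has a single imaginary frequency of 1009i cm-1.

Now the energies. How high is the climb? The computed result is a 91.9 kcal/mol barrier above the reactant. How do the two sides compare? The step comes with a reaction energy of 73.5 kcal/mol. For the way back, methane adding to C5, that leaves a reverse barrier of 18.3 kcal/mol above the products' complex.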